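Student: How close can somebody come to the barrier and the transition state of this ring opening from the drawn structures alone?

Let us take one case and go through it slowly. The forecaster could see the reactant `O=C[c:5]1[cH:6][nH:9][nH:2]1`, the product `[H]/[N:9]=[CH:6]\[C:5](C=O)=[N:2]/[H]`, the bonds that change, and the method that was to be used. It could see nothing of the energies, the lengths or the bond orders. What the drawing shows is plain enough. The reactant is a ring of four atoms, C5, C6, N9 and N2. The two nitrogen atoms are neighbours and each carries a hydrogen, and a formyl group stands on C5. In the product the chain is open and each nitrogen is doubly bonded to its carbon. N9-N2 breaks.

The forecaster pictured this as an electrocyclic opening, the diaza relative of the opening of an all-carbon ring of the same size. It reasoned that the link between the two nitrogen atoms is weak, since their lone pairs repel each other, and that stretching it should therefore cost little energy. The forecaster thought that the formyl group would extend the conjugation of the growing diimine and would take the barrier down a little further. The opening was expected to release much energy, so the forecaster concluded that the saddle point should come early. The breaking bond was expected to be stretched only moderately there.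

Now to the calculation, beginning with geometry. In the optimised ring there is an N9-N2 distance of 1.45 Å at the reactant end of the path. At the saddle point, where the reacting atoms form a ring of four atoms, one finds an N9-N2 distance of 2.01 Å at the transition state. On that length, the forecast of 1.95 Å for N9-N2 was 0.06 Å too short, which counts as a hit.

How far has the bonding come at that point? A word on definitions is needed here: bond orders are Wiberg bond orders in the IAO basis and charges are IAO charges, at B3LYP-D3(BJ)/def2-SVP. The analysis shows N9-N2 with a bond order of 0.72 at the transition state, and N9-N2 has covered 32% of the way to its product bond order. The carbon frame has C6-N9 with a bond order of 1.34, C6-C5 with a bond order of 1.52 and C5-N2 with a bond order of 1.25. Along the path the bonds change in one stage. The blind forecast that the transition state would be early holds: the saddle point is early.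

What remains is the energy. The convention comes in front of the numbers: the level is ωB97M-V/def2-TZVP//B3LYP-D3(BJ)/def2-SVP in the gas phase and the energies are given in electronic energy, unless something else is named; a barrier is counted from the minimum at the reactant end of the path. Between the ring and the open chain the calculation finds a reaction energy in electronic energy between the minima at the two ends of the path at ωB97M-V/def2-TZVP//B3LYP-D3(BJ)/def2-SVP in the gas phase that comes to -32.9 kcal/mol. The climb to the saddle point can be seen with three functionals: on the geometries optimised at B3LYP-D3(BJ)/def2-SVP, the saddle point's and those of the minima on both sides, the barrier in electronic energy above the minimum at the reactant end of the path in the gas phase comes to 36.3 kcal/mol at B3LYP-D3(BJ)/def2-SVP, 39.0 kcal/mol at M06-2X/def2-TZVP and 36.8 kcal/mol at ωB97M-V/def2-TZVP. As to the height of that climb, the blind forecast of 21.0 kcal/mol for the barrier in electronic energy above the minimum at the reactant end of the path at ωB97M-V/def2-TZVP//B3LYP-D3(BJ)/def2-SVP in the gas phase was 15.8 kcal/mol too low.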